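The bonds to be made and broken are read from the reaction as drawn, `Cl/[CH:5]=[CH:6]/[CH+]/[CH:8]=[CH:2]/[c:7]1ccccc1>>Cl[C@@H:5]1[CH+:6]C=[CH:8][C@H:2]1[c:7]1ccccc1`. As drawn, from left to right, this step is a 4 pi electrocyclic ring closure of a pentadienyl cation. One bond forms, C5-C2, and no bond breaks outright. C5-C6 drops to a single bond, and C8-C2 drops to a single bond. The reactant is an open chain of five carbons, each carrying one hydrogen. Its two double bonds, both drawn trans, lie between C5 and C6 and between C8 and C2. Between them stands an unlabelled central carbon, bonded to C6 and C8, which bears the formal positive charge. The two ends of the chain carry different groups. C5 bears a chlorine atom, while C2 bears a phenyl ring, attached through its ring carbon C7. Both groups remain on their carbons in this step, and the new bond joins the chlorine-bearing end of the chain directly to the phenyl-bearing end. The product is a five-membered carbocycle in which C5 and C2 are neighbouring ring atoms and drawn stereocentres: C5 now bears chlorine, hydrogen, C6 and C2, and C2 now bears the phenyl ring, hydrogen, C8 and C5. Its one ring double bond lies between C8 and the formerly central carbon, and its formal positive charge is drawn on C6. Barriers from the reactant at its lowest located minimum, in electronic energy, in the gas phase, on geometries optimised at B3LYP-D3(BJ)/def2-SVP. At B3LYP-D3(BJ)/def2-SVP this step's barrier is 24.5 kcal/mol, at ωB97M-V/def2-TZVP 17.6 kcal/mol: a move by -6.9 kcal/mol. The class's own record, 188 steps computed alike: a median move of -2.1 kcal/mol, eight of ten from -4.1 kcal/mol to -0.4 kcal/mol: this step lies under the lower end of that span. What to allow for on a next step of this class computed alike: 2.0 kcal/mol around the barrier at B3LYP-D3(BJ)/def2-SVP with the class's median added, as in eight of ten or more of these steps. This step's own sum, 22.4 kcal/mol, misses its barrier at ωB97M-V/def2-TZVP by 4.8 kcal/mol: more than the allowance; taken as it is, the barrier at B3LYP-D3(BJ)/def2-SVP misses that at ωB97M-V/def2-TZVP by 6.9 kcal/mol; this step is one of the 188 steps counted.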